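What has to happen to the bonds in `Cl[C:7]1=[CH:8][CH:2]=[CH:4]C1.O=C[CH:5]=[CH2:3]>>O=C[C@@H:5]1[C@H:4]2C[C@:7](Cl)([CH:8]=[CH:2]2)[CH2:3]1`, and how high is the barrier on the way there?

As drawn, from left to right, this step is a Diels-Alder reaction.

Two bonds have to be made: C7-C3 and C4-C5. Nothing has to be broken outright, yet three double bonds give way: C7-C8 drops to a single bond, C2-C4 drops to a single bond, and C3-C5 drops to a single bond. C8-C2, drawn as a single bond in the reactant, rises to a double bond.

Now look at what carries these atoms. The left-hand molecule is a chlorocyclopentadiene, a ring of five carbons. Its two double bonds are C7-C8 and C2-C4, joined through C8-C2, and an unlabelled methylene group links C4 to C7 and closes the ring. C7 bears the chlorine and no hydrogen; C8, C2 and C4 each bear one hydrogen. The right-hand molecule is propenal, also called acrolein. Its double bond is C3-C5: C3 is a bare methylene end, and C5 bears one hydrogen and the formyl group. So the chlorine-bearing end of the diene, C7, meets the methylene end C3, and the other diene end, C4, meets C5, the carbon with the formyl group.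

At the saddle point the reacting atoms form a ring of six atoms; the transition state is endo, with the diene s-cis.

In the product, C3 and C5 span the old ring as a two-carbon bridge between C7 and C4, and the one remaining carbon-carbon double bond is C8-C2. C7 now bears the chlorine on a saturated carbon.

Electronic energies in the gas phase, barriers from the separated molecules; both levels on geometries from B3LYP-D3(BJ)/def2-SVP.

From B3LYP/def2-SVP to B3LYP-D3(BJ)/def2-SVP this step's barrier goes from 16.9 kcal/mol to 7.1 kcal/mol: by -9.8 kcal/mol.

Its class, 3,831 steps computed alike, has a median of -10.5 kcal/mol for that change, with eight of ten from -12.3 kcal/mol to -9.0 kcal/mol: this step lies inside that span.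

For a next step of this class computed alike: add the class's median to the barrier at B3LYP/def2-SVP and allow for 1.8 kcal/mol: so near the sum came to the barrier at B3LYP-D3(BJ)/def2-SVP in eight of ten or more of these steps.

For this step too the sum came within the allowance: 6.4 kcal/mol, 0.7 kcal/mol from its barrier at B3LYP-D3(BJ)/def2-SVP.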